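`CN(C)[C@@H]1[C@@H](C#N)[C@:5]2(C)[N:6]=[N:9][C@H:1]1[N:2]=[N:3]2`

In the reactant, the bridgehead C5 bears a methyl group and the bridgehead C1 bears a hydrogen atom. The carbon next to C5 carries the cyano group, and the carbon next to C1 carries the dimethylamino group. Two azo bridges, N6-N9 and N2-N3, span the same two bridgeheads, and the two substituted carbons form the third bridge. The reaction as drawn is `CN(C)[C@@H]1[C@@H](C#N)[C@:5]2(C)[N:6]=[N:9][C@H:1]1[N:2]=[N:3]2>>CN(C)[C@@H]1[C@@H](C#N)[C:5](C)=[N:6][N:9]=[CH:1]1.[N:2]#[N:3]`. The step drawn here, read from left to right, is a retro-Diels-Alder loss of dinitrogen from the bicyclic adduct of an azine and an alkene. C5-N3 and N2-C1 break, and the N2-N3 unit leaves as dinitrogen. C5-N6 and C1-N9 each rise to a double bond, N2-N3 rises to a triple bond, and N9-N6 drops to a single bond.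

From these structures one would expect a ready loss of dinitrogen. The forecaster reasoned that a rigid bicyclic frame holding two weak azo linkages should give way easily. The forecaster pictured an early and fairly symmetric transition state with little charge separation. The forecaster assumed that the cyano and dimethylamino groups would exert only a small inductive influence on the bridgehead bonds. The forecaster reasoned that the formation of dinitrogen should drive the reaction energy negative, with relaxation of the cage and conjugation in the product ring adding to it.

What does the calculation give for the climb? Unless the sentence names something else, read every energy as electronic energy at ωB97M-V/def2-TZVP on geometries from B3LYP-D3(BJ)/def2-SVP in the gas phase and every barrier as measured from the reactant at its lowest located minimum. In the calculation, the step has a barrier that comes to 11.7 kcal/mol above the reactant at its lowest located minimum, in electronic energy at ωB97M-V/def2-TZVP//B3LYP-D3(BJ)/def2-SVP in the gas phase. The blind forecast of 14.0 kcal/mol for the barrier in electronic energy above the reactant at its lowest located minimum at ωB97M-V/def2-TZVP//B3LYP-D3(BJ)/def2-SVP in the gas phase turned out 2.3 kcal/mol too high.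

The same saddle point can be quoted in other kinds of energy. With zero-point energy included, the step has a barrier that comes to 9.8 kcal/mol above the reactant at its lowest located minimum, in electronic energy with zero-point energy at ωB97M-V/def2-TZVP//B3LYP-D3(BJ)/def2-SVP in the gas phase. The enthalpy of activation is the enthalpy difference between the saddle point and the reactant, where each enthalpy comprises the electronic energy, the zero-point energy, the thermal energy of motion and the pressure-volume term. On that scale the step shows a barrier that comes to 10.1 kcal/mol above the reactant at its lowest located minimum, in enthalpy at ωB97M-V/def2-TZVP//B3LYP-D3(BJ)/def2-SVP in the gas phase. Harmonic free energy gives a barrier that comes to 9.4 kcal/mol above the reactant at its lowest located minimum, in free energy (harmonic, 1 atm) at ωB97M-V/def2-TZVP//B3LYP-D3(BJ)/def2-SVP in the gas phase. The treatment of low modes after Grimme gives a barrier that comes to 9.5 kcal/mol above the reactant at its lowest located minimum, in free energy (low modes after Grimme, 1 atm) at ωB97M-V/def2-TZVP//B3LYP-D3(BJ)/def2-SVP in the gas phase. With the standard state changed, the harmonic treatment yields a barrier that comes to 9.4 kcal/mol above the reactant at its lowest located minimum, in free energy (harmonic, 1 M) at ωB97M-V/def2-TZVP//B3LYP-D3(BJ)/def2-SVP in the gas phase. In that same standard state, the Grimme treatment yields a barrier that comes to 9.5 kcal/mol above the reactant at its lowest located minimum, in free energy (low modes after Grimme, 1 M) at ωB97M-V/def2-TZVP//B3LYP-D3(BJ)/def2-SVP in the gas phase.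

The path ends with the ring and dinitrogen formed. The step has a reaction energy that comes to -34.2 kcal/mol between the minima at the two ends of the path, in electronic energy at B3LYP-D3(BJ)/def2-SVP in the gas phase. The step shows a reaction energy that comes to -37.4 kcal/mol between the minima at the two ends of the path, in electronic energy at ωB97M-V/def2-TZVP//B3LYP-D3(BJ)/def2-SVP in the gas phase. The products give a reaction energy that comes to -35.5 kcal/mol between the separate, relaxed molecules of the two sides, in electronic energy at ωB97M-V/def2-TZVP//B3LYP-D3(BJ)/def2-SVP in the gas phase. The blind forecast of -50.0 kcal/mol for the reaction energy in electronic energy between the separate, relaxed molecules of the two sides at ωB97M-V/def2-TZVP//B3LYP-D3(BJ)/def2-SVP in the gas phase turned out 14.5 kcal/mol too low.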